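What could the forecaster see? Only the drawn structures, the list of bonds that change, and the shape asked about. It saw no computed number. I start from the same place.

The reactant is `CNC(=O)/[CH:7]=[CH:6]\[O:9][CH2:2]/[CH:4]=[CH:5]/C`. The product is `CNC(=O)[C@@H:7]([C@H:5](C)[CH:4]=[CH2:2])[CH:6]=[O:9]`. I trace the six reacting atoms: C7, C6, O9, C2, C4, C5. O9-C2 breaks. C7-C5 forms. C7 bears the amide group. C5 bears a methyl group. At the transition state the six atoms make a ring in a boat shape, with the amide carbonyl group s-trans to the reacting C7-C6 double bond.

Now the forecast, step by step. The forecaster pictured a cyclic pericyclic shift in which both bonds would change roughly in step. The forecaster reasoned that the amide group on C7 would steady the partial negative character on the enol-ether side as the carbon-oxygen bond stretches. It reasoned that this should trim the barrier a little and should leave both partial bonds rather long. The forecaster thought that a boat would cost extra over a chair, so the barrier should end up above that of a plain chair case. The forecaster judged that both bonds would be about midway in their change, so it guessed a central transition state.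

Now the calculation. I begin with geometry. At the start, the breaking bond appears as O9-C2 at 1.44 Å at the reactant end of the path. At the saddle point the optimised structure has O9-C2 at 2.11 Å at the transition state. On that stretch: the forecast of 1.95 Å for O9-C2 came out 0.16 Å too short. Next the new bond. I find C7-C5 at 2.57 Å. The forecast of 2.25 Å for C7-C5 came out 0.32 Å too short. For scale, the finished bond has C7-C5 at 1.57 Å at the product end of the path.

How far has each bond come? I need a definition: by bond order is meant the Wiberg bond order in the IAO basis, by charge the IAO charge, at B3LYP-D3(BJ)/def2-SVP. With it, O9-C2 stands at 67% of its change in bond order at the transition state. By the same count, C7-C5 stands at 22% of its change in bond order. So the two bonds are less in step than forecast, with O9-C2 past the guessed midway point and C7-C5 short of it. The ring atoms carry a C6-O9 bond order of 1.43 and a C7-C6 bond order of 1.47. On the allyl side stand a C2-C4 bond order of 1.46 and a C4-C5 bond order of 1.50. I take the mean: on average the two forming and breaking bonds stand at 45% of their change in bond order. As to where the saddle point lies, the blind forecast that the transition state would be central holds: this is a central transition state.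

Oxygen is worth a look. O9 begins with a charge of -0.33 e on O9 at the reactant end of the path and then shows a charge of -0.45 e on O9 at the transition state.

Energy is what remains. The convention comes before any value: barriers are counted from the reactant at its lowest located minimum; unless something else is named they are given in electronic energy, in the gas phase, at ωB97M-V/def2-TZVP//B3LYP-D3(BJ)/def2-SVP. The whole change comes with a reaction energy of -15.3 kcal/mol in electronic energy between the separate, relaxed molecules of the two sides at ωB97M-V/def2-TZVP//B3LYP-D3(BJ)/def2-SVP in the gas phase. The climb to the boat saddle point is a barrier of 30.6 kcal/mol in electronic energy above the reactant at its lowest located minimum at ωB97M-V/def2-TZVP//B3LYP-D3(BJ)/def2-SVP in the gas phase. Regarding that height, the blind forecast of 32.0 kcal/mol for the barrier in electronic energy above the reactant at its lowest located minimum at ωB97M-V/def2-TZVP//B3LYP-D3(BJ)/def2-SVP in the gas phase came out 1.4 kcal/mol too high, which counts as a hit.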